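How does the step `CN(C)c1ccc([C:6]#[C:1][CH2:3][O:9][S:4]C)cc1>>CN(C)c1ccc([C:6]([S@:4](C)=[O:9])=[C:1]=[CH2:3])cc1` run from its reactant end to its product end, and how high is its barrier?

C6 carries the aryl ring with the para dimethylamino group and is joined by a triple bond to C1. C1 is bonded to the methylene carbon C3, C3 to O9, and O9 to S4, which bears a methyl group. On the right of the arrow, S4 sits on C6 and still holds O9 and its methyl group, while C1 stands between C6 and the methylene end C3 in an allene. Read from the drawings, C6-S4 forms and C3-O9 breaks. C1-C3 rises to a double bond, C6-C1 drops to a double bond and O9-S4 gains double-bond character. At the transition state the reacting atoms form a ring of five atoms.

The step drawn here, read from left to right, is a [2,3]-sigmatropic rearrangement of a propargylic sulfenate to an allenyl sulfoxide.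

The forecaster thought that the path would run in one stage through a single saddle. The forecaster argued that a weak sulfur-oxygen single bond and a carbon-oxygen bond would be traded for a strong sulfur-oxygen bond and a carbon-sulfur bond. It reasoned that the step should therefore be clearly downhill, and it concluded that the transition state would be early. The forecaster judged C3-O9 to be the weakest link, and it expected that bond to change before C6-S4. The forecaster pictured the ring of the reacting atoms as easily reached. It argued that the para dimethylamino group would relieve positive character at C6, and it guessed a value for the barrier from these two points.

Turning to the calculation, unless something else is named, an energy here is an electronic energy at B3LYP-D3(BJ)/def2-SVP in the gas phase, and a barrier is counted from the minimum at the reactant end of the path. Charges are IAO charges and bond orders are Wiberg bond orders in the IAO basis. The blind forecast that the path would run in one stage holds: the path has a single stage.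

Where does the transition state lie? The transition state lies at 45% of the stretch of the path in which the bonds change. The bonds to read at that point are C6-S4 and C3-O9: 45% into the stretch of the path in which the bonds change, the electronic energy at B3LYP-D3(BJ)/def2-SVP in the gas phase stands at 22.4 kcal/mol above the minimum at the reactant end of the path; C6-S4 is 2.35 Å long (bond order 0.36), C3-O9 is 1.97 Å long (0.42). The blind forecast that the transition state would be early does not hold: judged by how far the bond changes have come, the transition state is central. As to the sequence of these two bonds, the forecast that C3-O9 would change before C6-S4 along the path has the numbers leaning its way: they put C3-O9 ahead, though not by enough on every measure for a firm call.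

How high is the saddle? The calculation gives a 22.4 kcal/mol barrier in electronic energy above the minimum at the reactant end of the path at B3LYP-D3(BJ)/def2-SVP in the gas phase. Beside it stands a 23.8 kcal/mol barrier in electronic energy above the minimum at the reactant end of the path at ωB97M-V/def2-TZVP//B3LYP-D3(BJ)/def2-SVP in the gas phase. For the height, the blind forecast of 17.0 kcal/mol for the barrier in electronic energy above the minimum at the reactant end of the path at B3LYP-D3(BJ)/def2-SVP in the gas phase lies 5.4 kcal/mol under the calculated value.

Then, beyond the saddle, C6-S4 and C3-O9 are the bonds to read again: 75% into the stretch of the path in which the bonds change, the electronic energy at B3LYP-D3(BJ)/def2-SVP in the gas phase stands at 15.8 kcal/mol above the minimum at the reactant end of the path; C6-S4 is 2.02 Å long (bond order 0.64), C3-O9 is 2.50 Å long (0.10). At 75% of that stretch the path is not yet at its end: the energy there lies 7.6 kcal/mol above the minimum at the product end of the path. The step has an 8.2 kcal/mol reaction energy in electronic energy between the minima at the two ends of the path at B3LYP-D3(BJ)/def2-SVP in the gas phase. Oxidised sulfur needs a larger basis than def2-SVP. This step's reaction energy is better taken from ωB97M-V/def2-TZVP, which on the same geometries gives -0.9 kcal/mol. By experiment this kind of rearrangement runs downhill, even where a calculation makes it uphill: in solution, propargylic sulfenates as a rule turn wholly into the allenyl sulfoxides.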